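Start with what the drawing of `C1=C[C@H]2[NH:6][C@H:9]2C1` shows. A three-membered ring made of nitrogen and two carbons is fused onto a five-membered carbon ring that also holds one double bond. N6 carries one hydrogen and a lone pair. C9 is one of the two ring-fusion carbons: it is bonded to N6, to the other fusion carbon, to a methylene group of the five-membered ring, and to H9. The other fusion carbon sits next to the double bond; C9 sits next to the methylene group.

In the product `C1=C[C@H]2[NH2+:6][C-:9]2C1` the skeleton is untouched, and only H9 has moved. The C9-H9 bond breaks and the N6-H9 bond forms. N6 now carries two hydrogens and a formal positive charge, and C9 has no hydrogen and a formal negative charge. The two charges stand on atoms that are directly bonded to each other. At the saddle point the reacting atoms N6, H9 and C9 form a ring of three atoms, as H9 passes from one neighbour to the next.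

How high is the climb for such a shift of hydrogen between adjacent atoms, and where does the charge-separated product lie against the starting amine? A word on conventions comes before any energy: the level is B3LYP-D3(BJ)/def2-SVP in the gas phase and the energies are given in electronic energy, unless something else is named; a barrier is counted from the minimum at the reactant end of the path. For the climb the calculation gives a barrier in electronic energy above the minimum at the reactant end of the path at B3LYP-D3(BJ)/def2-SVP in the gas phase that comes to 66.4 kcal/mol. For the product end it gives a 52.4 kcal/mol reaction energy in electronic energy between the minima at the two ends of the path at B3LYP-D3(BJ)/def2-SVP in the gas phase.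

How much do these numbers move when the method of calculation is changed? Two further methods were tried.

With the one the calculation gives a barrier in electronic energy above the minimum at the reactant end of the path at M06-2X/def2-TZVP//B3LYP-D3(BJ)/def2-SVP in the gas phase that comes to 67.6 kcal/mol. Against the starting value, in electronic energy in the gas phase, the change from B3LYP-D3(BJ)/def2-SVP to M06-2X/def2-TZVP//B3LYP-D3(BJ)/def2-SVP raises the barrier, counted from the minimum at the reactant end of the path, by 1.2 kcal/mol. The product end comes out as a 51.3 kcal/mol reaction energy in electronic energy between the minima at the two ends of the path at M06-2X/def2-TZVP//B3LYP-D3(BJ)/def2-SVP in the gas phase.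

With the other the calculation gives a barrier in electronic energy above the minimum at the reactant end of the path at ωB97M-V/def2-TZVP//B3LYP-D3(BJ)/def2-SVP in the gas phase that comes to 65.2 kcal/mol. Here, in electronic energy in the gas phase, the change from B3LYP-D3(BJ)/def2-SVP to ωB97M-V/def2-TZVP//B3LYP-D3(BJ)/def2-SVP lowers the barrier, counted from the minimum at the reactant end of the path, by 1.1 kcal/mol. For the product end the calculation gives a 50.2 kcal/mol reaction energy in electronic energy between the minima at the two ends of the path at ωB97M-V/def2-TZVP//B3LYP-D3(BJ)/def2-SVP in the gas phase.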